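`CC(=O)N(C)[CH2:1][CH2:5][O:7][CH:2]=[O:6]>>CC(=O)N(C)[CH:1]=[CH2:5].[O:7]=[CH:2][OH:6]`

`COC(=O)c1ccc([CH2:1][CH2:5][O:7][CH:2]=[O:6])cc1>>COC(=O)c1ccc([CH:1]=[CH2:5])cc1.[O:7]=[CH:2][OH:6]`

One class holds both reactions shown: taken from left to right as drawn, either one is an ester pyrolysis (syn elimination of an acid from a carboxylic or carbonic ester).

What stays the same in both reactions is the reacting end: a formate ester of a two-carbon chain, with the same labels on its atoms. On the left-hand side of each reaction stands one molecule. C1 carries H1 and is joined to C5, a methylene carbon; C5 is joined to O7, and O7 to the formyl carbon C2, which has O6 as its carbonyl oxygen. On the right-hand side of each stand two molecules: an alkene with C1 and C5 as its double-bonded carbons, and formic acid, made up of C2, O7, O6 and H1.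

Now the bookkeeping, which is the same for both members. The right-hand side has a new bond, H1-O6. The bonds H1-C1 and C5-O7 are gone. C1-C5 rises to a double bond, O7-C2 rises to a double bond, and C2-O6 drops to a single bond.

The one thing changed is the group on C1. In the acetyl(methyl)amino member it is a nitrogen carrying a methyl and an acetyl, and that nitrogen is bonded straight to C1. In the 4-(methoxycarbonyl)phenyl member it is a benzene ring bonded to C1 through a ring carbon, with the methoxycarbonyl on the ring carbon opposite. On the left-hand side the group shares C1 with H1; on the right-hand side it sits on C1 as a carbon of the new double bond.

Reaction energies are ranked with their signs, the more negative being the lower, and not ranked at 1.0 kcal/mol or less apart; only the kind of energy changes; level and medium stay B3LYP-D3(BJ)/def2-SVP and the gas phase; neither kind of energy has structures of its own: structures and harmonic frequencies are those of B3LYP-D3(BJ)/def2-SVP; for both members the reaction energy is taken between the separate, relaxed molecules of the two sides, right-hand side less left-hand side; in the free energies the temperature is 298.15 K and each molecule is an ideal gas at 1 atm; two product molecules have more free motion than the one reactant had, and only the free energy counts that gain of entropy.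

For the reaction energy in electronic energy the calculation returns 16.0 kcal/mol for the acetyl(methyl)amino member and 17.5 kcal/mol for the 4-(methoxycarbonyl)phenyl member: a difference of 1.5 kcal/mol, and the acetyl(methyl)amino member lies lower.

In free energy the reaction energy of the acetyl(methyl)amino member is 0.9 kcal/mol and that of the 4-(methoxycarbonyl)phenyl member 2.8 kcal/mol, so that the acetyl(methyl)amino member lies 1.9 kcal/mol lower.

The 4-(methoxycarbonyl)phenyl member's reaction energy less the acetyl(methyl)amino member's equals the energy of an exchange on paper, in which the 4-(methoxycarbonyl)phenyl member's reaction runs forwards and the acetyl(methyl)amino member's backwards.

The step from electronic energy to free energy changes the reaction energy of the acetyl(methyl)amino member by -15.1 kcal/mol and that of the 4-(methoxycarbonyl)phenyl member by -14.7 kcal/mol; with its sign, the difference is +1.5 kcal/mol before and +1.9 kcal/mol after the change, 0.4 kcal/mol apart.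

For this class the count runs over 156 pairs, which draw on 168 reactions: signs aside, the median is 14.8 kcal/mol for a reaction energy's shift and 0.5 kcal/mol for a difference's change, and 1.0 kcal/mol bounds the change in eight pairs out of ten; a lower member is named in electronic energy in 87 pairs; in free energy that member stays lower in 72, gives way in none, and the call is too close in 15; this pair is part of that count.

Looking ahead to the next pair of this class, the difference in free energy can be put equal to the one in electronic energy, a rule that is off by 1.0 kcal/mol or less eight times out of ten; the lower member stays the lower in 72 of 87 pairs that can be ranked; single reaction energies are shifted at least twice as much, 14.8 kcal/mol against 0.5 kcal/mol in the median; agreement between the two settings is counted; the accuracy of the harmonic treatment is a separate matter.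

For this pair the rule is off by 0.4 kcal/mol, a miss within the 1.0 kcal/mol that covers eight pairs in ten; in electronic energy as in free energy, the lower reaction energy belongs to the acetyl(methyl)amino member.

How often such an estimate holds was counted on some computed cases of the class; for further cases it may hold less often.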